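`CC(=O)N(C)[C:6](=[CH2:7])[CH2:3][O:9][C:4](C(F)(F)F)=[NH:2]`

Two bonds are at stake here: N2-C7 has to form and O9-C3 has to break, in `CC(=O)N(C)[C:6](=[CH2:7])[CH2:3][O:9][C:4](C(F)(F)F)=[NH:2]>>CC(=O)N(C)[C:6]([CH2:7][NH:2][C:4](C(F)(F)F)=[O:9])=[CH2:3]`. The drawn structures ask for more than those two. C4-O9 rises to a double bond and N2-C4 drops to a single bond. C3-C6 rises to a double bond and C6-C7 drops to a single bond. Read the two ends side by side: the nitrogen N2 starts on C4 and ends up bonded to C7 as well, while O9 starts between C3 and C4 and ends as the carbonyl oxygen on C4. C4 keeps its trifluoromethyl group throughout. As drawn, from left to right, this step is a [3,3]-sigmatropic rearrangement of an allylic imidate to an amide (the Overman type). At the saddle point the reacting atoms form a ring of six atoms, a chair.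

A sceptic who hears "the barrier" wants to know what exactly is being quoted. Counted from which structure? Computed with which method? In which medium? Each of these has to be settled before a number means anything. Let the ground be fixed: unless something else is named, an energy here is an electronic energy at ωB97M-V/def2-TZVP on geometries from B3LYP-D3(BJ)/def2-SVP in the gas phase, and a barrier is counted from the reactant at its lowest located minimum. On that footing the saddle point carries a barrier of 38.0 kcal/mol in electronic energy above the reactant at its lowest located minimum at ωB97M-V/def2-TZVP//B3LYP-D3(BJ)/def2-SVP in the gas phase.

Now the starting point. One molecule takes part, so there are no separated partners and no complex to weigh against each other. Yet the path has an end of its own on the reactant side, and a careful reader asks what the count gives from there. The end of the path yields a barrier of 38.0 kcal/mol in electronic energy above the minimum at the reactant end of the path at ωB97M-V/def2-TZVP//B3LYP-D3(BJ)/def2-SVP in the gas phase.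

What part of the number belongs to the method? To find out, hold the geometries still and change the method alone. With the saddle point and the minima on both sides kept as optimised at B3LYP-D3(BJ)/def2-SVP, the barrier in electronic energy above the reactant at its lowest located minimum in the gas phase comes to 33.5 kcal/mol at B3LYP-D3(BJ)/def2-SVP, 40.9 kcal/mol at M06-2X/6-31G(d), 40.0 kcal/mol at M06-2X/def2-TZVP, 37.1 kcal/mol at PBE0-D3(BJ)/def2-SVP and 38.0 kcal/mol at ωB97M-V/def2-TZVP. Each of these wants setting against the method that made the geometries. Going from B3LYP-D3(BJ)/def2-SVP to M06-2X/6-31G(d)//B3LYP-D3(BJ)/def2-SVP, in electronic energy in the gas phase, raises the barrier, counted from the reactant at its lowest located minimum, by 7.4 kcal/mol. Next to it, going from B3LYP-D3(BJ)/def2-SVP to M06-2X/def2-TZVP//B3LYP-D3(BJ)/def2-SVP, in electronic energy in the gas phase, raises the barrier, counted from the reactant at its lowest located minimum, by 6.5 kcal/mol. Beside those two, going from B3LYP-D3(BJ)/def2-SVP to PBE0-D3(BJ)/def2-SVP//B3LYP-D3(BJ)/def2-SVP, in electronic energy in the gas phase, raises the barrier, counted from the reactant at its lowest located minimum, by 3.6 kcal/mol.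

One question remains: what does a surrounding continuum do to the barrier? Take one solvent in two continuum models. Going from the gas phase to a conductor-like polarizable continuum model of acetonitrile at B3LYP-D3(BJ)/def2-SVP, in electronic energy, lowers the barrier, counted from the reactant at its lowest located minimum, by 1.6 kcal/mol, and going from the gas phase to the SMD (solvation model based on density) continuum model of acetonitrile at B3LYP-D3(BJ)/def2-SVP, in electronic energy, lowers the barrier, counted from the reactant at its lowest located minimum, by 1.9 kcal/mol. A second solvent, in the same two models, gets the same test. Going from the gas phase to a conductor-like polarizable continuum model of toluene at B3LYP-D3(BJ)/def2-SVP, in electronic energy, moves the barrier, counted from the reactant at its lowest located minimum, by 0.9 kcal/mol, which counts as about the same, and going from the gas phase to the SMD (solvation model based on density) continuum model of toluene at B3LYP-D3(BJ)/def2-SVP, in electronic energy, lowers the barrier, counted from the reactant at its lowest located minimum, by 1.4 kcal/mol.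

Where does the step lead once the saddle point is crossed? The step has a reaction energy in electronic energy between the minima at the two ends of the path at B3LYP-D3(BJ)/def2-SVP in the gas phase that comes to -17.7 kcal/mol. The step also has a reaction energy in electronic energy between the minima at the two ends of the path at ωB97M-V/def2-TZVP//B3LYP-D3(BJ)/def2-SVP in the gas phase that comes to -16.4 kcal/mol.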